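`O=[c:6]1[o:2][c:3](-c2ccc(-c3ccccc3F)cc2)[n:7][s:4]1`

A: C3 carries the biaryl group, and that group bears one fluorine. C6 carries the carbonyl oxygen, with O2 and S4 as its ring neighbours. N7 stands between C3 and S4. The reactant is a five-membered ring. The step as drawn: `O=[c:6]1[o:2][c:3](-c2ccc(-c3ccccc3F)cc2)[n:7][s:4]1>>O=[C:6]=[O:2].Fc1ccccc1-c1ccc([C:3]#[N+:7][S-:4])cc1`. The step drawn here, read from left to right, is a loss of carbon dioxide from a 1,3,4-oxathiazol-2-one to a nitrile sulfide.

B: Which bonds go?

A: C3-O2 and S4-C6 break. C6 and O2 leave in carbon dioxide, and C3, N7 and S4 remain on the biaryl group.

B: What shape of path would one expect from the structures?

A: The forecaster reasoned that no new bond would join the fragments, so the ring should stretch open through one saddle point in one stage.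

B: In what sequence?

A: The forecaster expected S4-C6 to change before C3-O2. It reasoned that S4-C6 would be the weaker bond and that sulfur would tolerate the negative charge of the nitrile sulfide. It thought that C3-O2 would let go later because of partial double-bond character in the ring.

B: And the cost of the step?

A: The forecaster expected a costly step, because two ring bonds would break with little bond formation in return and a high-energy dipole would result. A central transition state was expected as well.

B: What conventions do we use for the calculation?

A: Energies are given in electronic energy at B3LYP-D3(BJ)/def2-SVP in the gas phase, unless something else is named, and a barrier is counted from the minimum at the reactant end of the path. The bond orders are of Wiberg's kind, in the IAO basis and the charges are IAO charges.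

B: Which bonds do we watch along the path?

A: Watch C3-O2 and S4-C6: at 27% of the stretch of the path in which the bonds change the electronic energy at B3LYP-D3(BJ)/def2-SVP in the gas phase is 26.4 kcal/mol above the minimum at the reactant end of the path, with C3-O2 at 1.78 Å (bond order 0.61), S4-C6 at 2.01 Å (0.77).

B: Where does the transition state lie?

A: The transition state lies at 48% of the stretch of the path in which the bonds change. The blind forecast that the transition state would be central does not hold: judged by how far the bond changes have come, the transition state is late.

B: How high is it?

A: The calculation gives a barrier in electronic energy above the minimum at the reactant end of the path at B3LYP-D3(BJ)/def2-SVP in the gas phase that comes to 33.7 kcal/mol. Beside it stands a barrier in electronic energy above the minimum at the reactant end of the path at ωB97M-V/def2-TZVP//B3LYP-D3(BJ)/def2-SVP in the gas phase that comes to 41.5 kcal/mol. On the height, the blind forecast of 38.0 kcal/mol for the barrier in electronic energy above the minimum at the reactant end of the path at B3LYP-D3(BJ)/def2-SVP in the gas phase lies 4.3 kcal/mol over the calculated value.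

B: Do C3-O2 and S4-C6 change together or one after the other?

A: The blind forecast that S4-C6 would change before C3-O2 along the path does not hold: along the path S4-C6 lags behind C3-O2. In the calculation, C3-O2 is half changed at 32% of the stretch of the path in which the bonds change, and S4-C6 is half changed at 48% of that stretch. As for the shape of the path, the blind forecast that the path would run in one stage holds: along the path the bonds change in one stage.

B: What do C3-O2 and S4-C6 look like beyond the saddle point?

A: At 99% of the stretch of the path in which the bonds change the electronic energy at B3LYP-D3(BJ)/def2-SVP in the gas phase is 19.1 kcal/mol above the minimum at the reactant end of the path, with C3-O2 at 2.49 Å (bond order 0.02), S4-C6 at 2.72 Å (0.10). The point at 99% of that stretch is not the path's end: its energy stands 10.7 kcal/mol above the minimum at the product end of the path. The step carries an 8.4 kcal/mol reaction energy in electronic energy between the minima at the two ends of the path at B3LYP-D3(BJ)/def2-SVP in the gas phase. On the same geometries the more reliable ωB97M-V/def2-TZVP gives this step a reaction energy of +17.4 kcal/mol.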